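The forecaster had before it only the drawn structures, the bonds that change, and the shape of the path in question; it saw nothing of the calculation. The reactant `CC(C)O/[CH:4]=[CH:9]\[O:1][CH2:6][CH:2]=[CH2:8]` is an ether in which O1 joins the methylene carbon C6 to the alkene carbon C9, and the isopropoxy group stands on C4. In the product `CC(C)O[C@H:4]([CH2:8][CH:2]=[CH2:6])[CH:9]=[O:1]` the same atoms are connected differently. C4-C8 forms and O1-C6 breaks. C9-O1 rises to a double bond and C6-C2 rises to a double bond, while C4-C9 drops to a single bond and C2-C8 drops to a single bond. The reacting atoms C4, C9, O1, C6, C2 and C8 form a ring of six atoms at the transition state, and the arrangement studied is the boat.

From this the forecaster reasoned toward a barrier in two moves. It expected the boat arrangement to cost something over a chair. It also thought that the isopropoxy group on C4 should act as a donor at the carbon that makes the new bond, and that this should offset part of the boat penalty. The allyl part carries no substituent and the isopropyl group was thought to be remote, so the forecaster expected nothing further from that side. On geometry, the forecaster argued that the oxygen substituent should support positive character on C4 and that O1 should support negative character in the other fragment (a mistaken premise, since O1 and C4 lie in the same fragment). It therefore expected the breaking bond to be stretched beyond a normal single bond and the forming bond to be still long. Making and breaking were both expected to stand near the middle of their course, so the forecaster guessed a central transition state.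

The optimised saddle point has a single imaginary frequency of 317i cm-1. Geometry comes next, starting with the new carbon-carbon bond, which the calculation places with C4-C8 at 2.55 Å at the transition state, against C4-C8 at 1.55 Å at the product end of the path. The blind forecast of 2.28 Å for C4-C8 at the transition state was 0.27 Å too short. The ether bond starts with O1-C6 at 1.42 Å at the reactant end of the path and the saddle point shows O1-C6 at 2.10 Å at the transition state. For this second distance, the forecast of 1.95 Å for O1-C6 was 0.15 Å too short, which counts as a hit.

How far has each bond come? A convention is needed here: bond orders are Wiberg bond orders in the IAO basis and charges are IAO charges, at B3LYP-D3(BJ)/def2-SVP. In these terms C4-C8 has made 23% of its change in bond order at the transition state, and O1-C6 has made 65% of its change in bond order. Against the guess that both would stand near the middle of their course, making is less advanced and breaking more advanced. The computed structure carries a C4-C8 bond order of 0.22 and an O1-C6 bond order of 0.32. As to the mean of the two, on average the two forming and breaking bonds stand at 44% of their change in bond order. On the position along the path, the blind forecast that the transition state would be central holds: the transition state is central.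

The height of the saddle point remains, and for the energies unless something else is named, an energy here is a free energy (harmonic, 1 atm) at ωB97X-D/def2-SVP on geometries from B3LYP-D3(BJ)/def2-SVP in the gas phase, and a barrier is counted from the minimum at the reactant end of the path. The rearrangement comes out with a reaction energy of -16.6 kcal/mol in free energy (harmonic, 1 atm) between the minima at the two ends of the path at ωB97X-D/def2-SVP//B3LYP-D3(BJ)/def2-SVP in the gas phase. The climb to the boat saddle point is a barrier of 33.6 kcal/mol in free energy (harmonic, 1 atm) above the minimum at the reactant end of the path at ωB97X-D/def2-SVP//B3LYP-D3(BJ)/def2-SVP in the gas phase. The blind forecast of 34.0 kcal/mol for the barrier in free energy (harmonic, 1 atm) above the minimum at the reactant end of the path at ωB97X-D/def2-SVP//B3LYP-D3(BJ)/def2-SVP in the gas phase was 0.4 kcal/mol too high, which counts as a hit.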